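What could the forecaster see, and what was hidden? In view were the drawn structures: the reactant `[H]/[N:8]=[C:7](\C)C[CH2:2][CH:5](O)[NH2:1]` and the two products `[H]/[N:1]=[CH:5]\O` and `C[C:7]1([NH2:8])C[CH2:2]1`. Also in view was the list of changes. C2-C7 forms and N8-H1 forms. C5-C2 breaks and N1-H1 breaks. The second product holds a ring of three carbon atoms. Hidden was every number.

How did the reasoning run from there to a barrier? The forecaster reasoned that C2 would have to swing from C5 to C7 with poor overlap of orbitals, because a three-membered ring in the making constrains the geometry. It thought that the hydroxyl and amino groups on C5 would steady the departing fragment, and that a proton arriving at N8 would make C7 a better target for attack. Even with such help, the barrier was expected to be high.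

What of the look of the transition state? The forecaster argued that a step costing energy and building a small ring should have a transition state close to the product side. It pictured the proton as largely moved onto N8, so that N1-H1 should be stretched beyond a normal bond. The carbon shift was expected to be the demanding part, with C2-C7 somewhere between its distance in the reactant and its length in the ring.

The saddle point and the energies are the RGD1 data set's: electronic energies at B3LYP-D3/TZVP in the gas phase, each side as the set optimised it, each molecule on its own. The set assigned the saddle point to this reaction with a trained classifier and reports no path followed from it at a DFT level. Bond orders (Wiberg, IAO basis) and IAO charges are ours, at B3LYP-D3(BJ)/def2-SVP on the set's geometries.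

What has to be known about the geometry? At the saddle point the reacting atoms form a ring of six atoms. The new carbon-carbon contact comes up for inspection, and the optimised structure has C2-C7 measuring 2.20 Å at the transition state. On this distance, the forecast of 1.90 Å for C2-C7 is 0.30 Å shorter than the calculated value. Where does the proton sit? The same structure shows N1-H1 measuring 1.67 Å and N8-H1 measuring 1.08 Å. The forecast of 1.50 Å for N1-H1 is 0.17 Å shorter than the calculated value. The breaking carbon-carbon bond completes the set, with C5-C2 measuring 2.23 Å.

How far has each bond come? Lengths alone leave that open, and the bond orders speak to it: N1-H1 stands at 78% of its change in bond order, and N8-H1 stands at 75% of its change in bond order. For the two carbon-carbon bonds, C5-C2 stands at 61% of its change in bond order, and C2-C7 stands at 29% of its change in bond order. On average the four forming and breaking bonds stand at 61% of their change in bond order. As to the position of the saddle point, the blind forecast that the transition state would be late holds: the transition state is late.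

How do the two sides stand in energy? The calculation finds a 31.8 kcal/mol reaction energy. The way back has a reverse barrier of 41.4 kcal/mol above the separate products. And how high is the climb itself? The answer is a barrier above the reactant that comes to 73.3 kcal/mol. Against that figure, the blind forecast of 75.0 kcal/mol for the barrier lies 1.7 kcal/mol over the calculated value and counts as a hit.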